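One position varies in this series: the group on the methylene carbon next to the aldehyde carbon. Four groups go there: 3,5-difluorophenyl, pentafluorophenyl, fluoro and 3-pyridyl. Everything else stays put. The aldehydes are `O=CCc1cc(F)cc(F)c1`, `O=CCc1c(F)c(F)c(F)c(F)c1F`, `O=CCF` and `O=CCc1cccnc1`, and each one meets the same diene, `C=CC(=C)C(F)(F)F`.

Labelled out, the 3,5-difluorophenyl reaction is `FC(F)(F)[C:7]([CH:1]=[CH2:2])=[CH2:9].Fc1cc(F)cc(C[CH:6]=[O:3])c1>>Fc1cc(F)cc(C[C@H:6]2[CH2:2][CH:1]=[C:7](C(F)(F)F)[CH2:9][O:3]2)c1`. The reacting atoms carry the same labels in all four members, so one reading does for the set. On the diene, C2 and C9 are the two terminal methylene carbons, C1 and C7 are the inner pair, and C7 carries the trifluoromethyl group. On the aldehyde, C6 is the carbonyl carbon and O3 its oxygen. Two bonds form: C2-C6 joins one diene end to the carbonyl carbon, and C9-O3 joins the other diene end to the oxygen. Walk around the new ring and you pass O3, C9, C7, C1, C2 and C6, six atoms, with the oxygen as a ring member. Nothing leaves: every atom of both molecules is still there in the product, `Fc1cc(F)cc(C[C@H:6]2[CH2:2][CH:1]=[C:7](C(F)(F)F)[CH2:9][O:3]2)c1` for this member. Reading the drawn product against the drawn reactants, C1-C7 rises to a double bond, C2-C1 and C7-C9 drop to single bonds, and C6-O3 drops to a single bond. The trifluoromethyl group stays on C7, now at one end of the ring's double bond. In every member the reacting atoms form a ring of six atoms at the transition state.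

Now the difference. The varied group sits on the methylene hanging from C6, outside the new ring, and the other three products show this too: `Fc1c(F)c(F)c(C[C@@H:6]2[CH2:2][CH:1]=[C:7](C(F)(F)F)[CH2:9][O:3]2)c(F)c1F`, `FC[C@H:6]1[CH2:2][CH:1]=[C:7](C(F)(F)F)[CH2:9][O:3]1` and `FC(F)(F)[C:7]1=[CH:1][CH2:2][C@@H:6](Cc2cccnc2)[O:3][CH2:9]1`. The atom that carries the group's link to that methylene stands two bonds from C6. The group is bonded directly to none of the reacting atoms.

As drawn, the members sort by what is attached to the methylene. Three carry a ring of six atoms, joined through a ring carbon. Of these, 3,5-difluorophenyl and pentafluorophenyl are benzene rings with two and five fluorines. In 3,5-difluorophenyl the ring carbons flanking the attachment point keep their hydrogens, and in pentafluorophenyl they carry fluorine. The 3-pyridyl ring has a nitrogen in the ring and no fluorine at all. The fluoro member stands apart in the drawing: it has no ring, just one fluorine bonded straight to the methylene.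

How high is the climb for each group? Do the two fluorinated benzene rings sit side by side, and where does the member with no ring land? What follows is electronic energy at ωB97M-V/def2-TZVP on geometries from B3LYP-D3(BJ)/def2-SVP in the gas phase, with each barrier counted from the separated molecules, wherever nothing else is named. Start with the two fluorinated benzene rings: the barrier in electronic energy above the separated molecules at ωB97M-V/def2-TZVP//B3LYP-D3(BJ)/def2-SVP in the gas phase for the 3,5-difluorophenyl member, 21.2 kcal/mol, and that for the pentafluorophenyl member, 21.3 kcal/mol, are about the same. The other pair puts the fluorine atom beside the nitrogen ring: the barrier in electronic energy above the separated molecules at ωB97M-V/def2-TZVP//B3LYP-D3(BJ)/def2-SVP in the gas phase for the fluoro member, 20.6 kcal/mol, is lower than that for the 3-pyridyl member, 21.8 kcal/mol. The four members span a range of 1.2 kcal/mol between the lowest and the highest value of the barrier in electronic energy above the separated molecules at ωB97M-V/def2-TZVP//B3LYP-D3(BJ)/def2-SVP in the gas phase in the series.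

Which other quantity moves from member to member alongside those barriers? One at a time. Take the reaction energy. Every member makes the same two bonds and the same ring, and the drawn difference stays in the side chain on C6. In rising order of the reaction energy in electronic energy between the separate, relaxed molecules of the two sides at ωB97M-V/def2-TZVP//B3LYP-D3(BJ)/def2-SVP in the gas phase: the fluoro member, -32.2 kcal/mol, and the 3-pyridyl member, -31.3 kcal/mol, and the pentafluorophenyl member, -31.3 kcal/mol, about the same; the 3,5-difluorophenyl member, -30.1 kcal/mol.

Next, geometry. C9-O3 is the new bond at the oxygen, and each member has its own distance for it at the saddle point. How long is it, group by group? In rising order of the length of C9-O3 at the transition state: the 3,5-difluorophenyl member, 1.96 Å, and the 3-pyridyl member, 1.96 Å, about the same; the fluoro member, 2.00 Å, and the pentafluorophenyl member, 2.00 Å, about the same.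

And how far have the two new bonds come at that point? By bond order is meant the Wiberg bond order in the IAO basis, at B3LYP-D3(BJ)/def2-SVP. As for its place along the path, the transition state is central in all four members. Now the two forming bonds, one member at a time, starting from the member with two ring fluorines. C2-C6 has made 45% of its change in bond order at the transition state of the 3,5-difluorophenyl member, and C9-O3 has made 41% of its change in bond order. For the ring with five fluorines, C2-C6 has made 43% of its change in bond order at the transition state of the pentafluorophenyl member, and C9-O3 has made 38% of its change in bond order. Moving to the fluoro group, C2-C6 has made 44% of its change in bond order at the transition state of the fluoro member, and C9-O3 has made 38% of its change in bond order. With the nitrogen ring in place, C2-C6 has made 45% of its change in bond order at the transition state of the 3-pyridyl member, and C9-O3 has made 41% of its change in bond order.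

One last quantity: how evenly do the two forming bonds change in each member? The two rings with the widest gap in drawn fluorine count aside, begin with the pair 3,5-difluorophenyl and 3-pyridyl, where the calculation has a synchronicity of 0.95 at the transition state of the 3,5-difluorophenyl member and a synchronicity of 0.95 at the transition state of the 3-pyridyl member. Beside those stand a synchronicity of 0.94 at the transition state of the pentafluorophenyl member and a synchronicity of 0.92 at the transition state of the fluoro member.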